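`c1cc(/[CH:7]=[CH:3]\[O:4][CH2:8][C:6]#[CH:2])co1`

What exactly is the barrier of this step, when several numbers get quoted for it?

Start with the drawing. The furan ring sits on C7, and C7 is double-bonded to C3. C3 carries O4, O4 carries the methylene carbon C8, and C8 is joined to the alkyne carbon C6, whose partner C2 is the terminal carbon. The step as drawn is `c1cc(/[CH:7]=[CH:3]\[O:4][CH2:8][C:6]#[CH:2])co1>>c1cc([C@H:7]([CH:2]=[C:6]=[CH2:8])[CH:3]=[O:4])co1`.

As drawn, from left to right, this step is a propargyl Claisen-type [3,3]-sigmatropic rearrangement to an allene.

The new bond C7-C2 forms and O4-C8 breaks. C3-O4 rises to a double bond, C8-C6 rises to a double bond, C6-C2 drops to a double bond, and C7-C3 drops to a single bond. The reacting atoms form a ring of six atoms at the transition state.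

So we have two questions to settle. How high is the saddle point in each kind of energy, and from where is it counted?

Barriers are counted from the reactant at its lowest located minimum; unless something else is named they are given in electronic energy, in the gas phase, at ωB97M-V/def2-TZVP//B3LYP-D3(BJ)/def2-SVP.

In these terms the step has a barrier in electronic energy above the reactant at its lowest located minimum at ωB97M-V/def2-TZVP//B3LYP-D3(BJ)/def2-SVP in the gas phase that comes to 33.7 kcal/mol.

Now go through the kinds of energy in turn. With zero-point energy included, the step has a barrier in electronic energy with zero-point energy above the reactant at its lowest located minimum at ωB97M-V/def2-TZVP//B3LYP-D3(BJ)/def2-SVP in the gas phase that comes to 31.7 kcal/mol. For comparison, going from electronic energy to electronic energy with zero-point energy at B3LYP-D3(BJ)/def2-SVP in the gas phase lowers the barrier, counted from the reactant at its lowest located minimum, by 2.0 kcal/mol.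

Enthalpy comes next, with a barrier in enthalpy above the reactant at its lowest located minimum at ωB97M-V/def2-TZVP//B3LYP-D3(BJ)/def2-SVP in the gas phase that comes to 31.4 kcal/mol. Here too, going from electronic energy to enthalpy at B3LYP-D3(BJ)/def2-SVP in the gas phase lowers the barrier, counted from the reactant at its lowest located minimum, by 2.3 kcal/mol.

Free energy brings a barrier in free energy (harmonic, 1 atm) above the reactant at its lowest located minimum at ωB97M-V/def2-TZVP//B3LYP-D3(BJ)/def2-SVP in the gas phase that comes to 33.8 kcal/mol. Alongside it, going from electronic energy to free energy (harmonic, 1 atm) at B3LYP-D3(BJ)/def2-SVP in the gas phase moves the barrier, counted from the reactant at its lowest located minimum, by 0.1 kcal/mol, which counts as about the same.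

The treatment of low modes after Grimme gives each vibration an entropy between that of a harmonic oscillator and that of a free rotor, the softer the vibration, the closer to the rotor, while zero-point energy and enthalpy stay harmonic.

With that treatment the step has a barrier in free energy (low modes after Grimme, 1 atm) above the reactant at its lowest located minimum at ωB97M-V/def2-TZVP//B3LYP-D3(BJ)/def2-SVP in the gas phase that comes to 32.8 kcal/mol. Likewise, going from electronic energy to free energy (low modes after Grimme, 1 atm) at B3LYP-D3(BJ)/def2-SVP in the gas phase moves the barrier, counted from the reactant at its lowest located minimum, by 0.9 kcal/mol, which counts as about the same.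

The last change is the standard state. The molar standard state brings a barrier in free energy (harmonic, 1 M) above the reactant at its lowest located minimum at ωB97M-V/def2-TZVP//B3LYP-D3(BJ)/def2-SVP in the gas phase that comes to 33.8 kcal/mol. Combined with the Grimme treatment, it brings a barrier in free energy (low modes after Grimme, 1 M) above the reactant at its lowest located minimum at ωB97M-V/def2-TZVP//B3LYP-D3(BJ)/def2-SVP in the gas phase that comes to 32.8 kcal/mol.

And the starting point? The reactant here is one molecule. The reactant end of the path is a starting point of its own, and from it the calculation gives a barrier in electronic energy above the minimum at the reactant end of the path at ωB97M-V/def2-TZVP//B3LYP-D3(BJ)/def2-SVP in the gas phase that comes to 33.7 kcal/mol.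

Where does the step lead? The step has a reaction energy in electronic energy between the minima at the two ends of the path at B3LYP-D3(BJ)/def2-SVP in the gas phase that comes to -18.0 kcal/mol. It also has a reaction energy in electronic energy between the minima at the two ends of the path at ωB97M-V/def2-TZVP//B3LYP-D3(BJ)/def2-SVP in the gas phase that comes to -17.5 kcal/mol.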